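Read the two sides of `O=[N+]([O-])/[CH:7]=[CH:6]/[CH:3]=[CH2:2].c1cc(C[CH:9]=[O:5])co1>>O=[N+]([O-])[C@@H:7]1[CH:6]=[CH:3][CH2:2][O:5][C@@H:9]1Cc1ccoc1` for what sits on the reacting atoms. C7 carries the nitro group and is doubly bonded to C6. C6 is joined to C3, and C3 is doubly bonded to C2, a methylene end. In the other molecule, C9 is the aldehyde carbon, doubly bonded to O5, and a methylene link ties C9 to a furan ring.

Which bonds have to change? C7-C9 and C2-O5 are the two new bonds, and in the product they close a six-membered ring of C7, C6, C3, C2, O5 and C9. The nitro group stays on C7, and the methylene link with its furan ring stays on C9. C6-C3 rises to a double bond. C7-C6 drops to a single bond, C3-C2 drops to a single bond, and C9-O5 drops to a single bond. As drawn, from left to right, this step is a hetero-Diels-Alder reaction of a diene with a heterodienophile.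

Where does the saddle point come from? It was optimised at B3LYP-D3(BJ)/def2-SVP in the gas phase, as were the minima on both sides. In the optimised structure the reacting atoms form a ring of six atoms, and the shape is endo. Every other level named below is a single point on those geometries.

How high is the barrier at the level of the geometry, and what is the reaction energy there? Unless something else is named, barriers are counted from the separated molecules and given in electronic energy, in the gas phase, at B3LYP-D3(BJ)/def2-SVP. The calculation gives a barrier of 15.3 kcal/mol at B3LYP-D3(BJ)/def2-SVP in the gas phase, in electronic energy, above the separated molecules. For the two sides of the step, the computed result is a -26.4 kcal/mol reaction energy at B3LYP-D3(BJ)/def2-SVP in the gas phase, in electronic energy, between the separate, relaxed molecules of the two sides.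

What does B3LYP-D3(BJ)/6-31G(d) make of the same structures? A single point at the saddle point yields a barrier of 14.8 kcal/mol at B3LYP-D3(BJ)/6-31G(d)//B3LYP-D3(BJ)/def2-SVP in the gas phase, in electronic energy, above the separated molecules. The two sides of the step come out with a -25.8 kcal/mol reaction energy at B3LYP-D3(BJ)/6-31G(d)//B3LYP-D3(BJ)/def2-SVP in the gas phase, in electronic energy, between the separate, relaxed molecules of the two sides. In electronic energy in the gas phase, the change from B3LYP-D3(BJ)/def2-SVP to B3LYP-D3(BJ)/6-31G(d)//B3LYP-D3(BJ)/def2-SVP moves the barrier, counted from the separated molecules, by 0.5 kcal/mol: the two values count as about the same.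

Now a different functional, and what does M06-2X/6-311+G(d,p) give? Here the saddle point stands at a barrier of 18.9 kcal/mol at M06-2X/6-311+G(d,p)//B3LYP-D3(BJ)/def2-SVP in the gas phase, in electronic energy, above the separated molecules. The step as a whole has a -29.7 kcal/mol reaction energy at M06-2X/6-311+G(d,p)//B3LYP-D3(BJ)/def2-SVP in the gas phase, in electronic energy, between the separate, relaxed molecules of the two sides. In electronic energy in the gas phase, the change from B3LYP-D3(BJ)/def2-SVP to M06-2X/6-311+G(d,p)//B3LYP-D3(BJ)/def2-SVP raises the barrier, counted from the separated molecules, by 3.6 kcal/mol.

With that functional kept and the basis set changed, what comes from M06-2X/def2-TZVP? The single point on the saddle point returns a barrier of 21.1 kcal/mol at M06-2X/def2-TZVP//B3LYP-D3(BJ)/def2-SVP in the gas phase, in electronic energy, above the separated molecules. For the step as a whole the value is a -27.7 kcal/mol reaction energy at M06-2X/def2-TZVP//B3LYP-D3(BJ)/def2-SVP in the gas phase, in electronic energy, between the separate, relaxed molecules of the two sides. In electronic energy in the gas phase, the change from B3LYP-D3(BJ)/def2-SVP to M06-2X/def2-TZVP//B3LYP-D3(BJ)/def2-SVP raises the barrier, counted from the separated molecules, by 5.8 kcal/mol.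

One more functional remains: what does PBE0-D3(BJ)/def2-SVP give, on the basis set of the geometry's own level? The saddle point now lies at a barrier of 13.8 kcal/mol at PBE0-D3(BJ)/def2-SVP//B3LYP-D3(BJ)/def2-SVP in the gas phase, in electronic energy, above the separated molecules. Across the whole step the computed value is a -34.7 kcal/mol reaction energy at PBE0-D3(BJ)/def2-SVP//B3LYP-D3(BJ)/def2-SVP in the gas phase, in electronic energy, between the separate, relaxed molecules of the two sides. In electronic energy in the gas phase, the change from B3LYP-D3(BJ)/def2-SVP to PBE0-D3(BJ)/def2-SVP//B3LYP-D3(BJ)/def2-SVP lowers the barrier, counted from the separated molecules, by 1.5 kcal/mol.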